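The forecaster's first thought on seeing the structures was that everything should run around one ring in a single motion. Keep the atoms straight first. The reactant is `[CH:7]#[C:6][C@@H:8]([O:5][S:2]C)c1ccoc1`: a methyl group on S2, S2 joined to O5, O5 joined to C8, and C8 carrying a furan ring and the alkyne carbon C6, with C7 as the terminal alkyne carbon. The product is `C[S@:2](=[O:5])[CH:7]=[C:6]=[CH:8]c1ccoc1`, where S2 carries the methyl group, O5 and C7, and the chain C7, C6, C8 is the allene. As drawn, from left to right, this step is a [2,3]-sigmatropic rearrangement of a propargylic sulfenate to an allenyl sulfoxide.

Reading the two drawings against each other: C7-S2 forms and C8-O5 breaks. C6-C8 rises to a double bond, O5-S2 rises to a double bond, and C7-C6 drops to a double bond. S2, O5, C8, C6 and C7 are the reacting atoms, and at the transition state they form a ring of five atoms.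

Now the reasoning from the structures. The forecaster reasoned that the oxygen-sulfur link of the sulfenate was weak and that the sulfur-oxygen double bond of the product was very strong. It expected a strongly downhill step, and it expected the transition state to come early for that reason. At that point the new carbon-sulfur bond should still be long, while the old carbon-oxygen bond should show only a mild stretch. The forecaster argued that the furan ring would donate into the positive character growing at C8, and that this would let the carbon-oxygen bond loosen more easily. It judged that the small methyl group and the open alkyne end would cost little. The forecaster assumed that charge separation would stay limited in a shift of this kind. From these points the forecaster inferred a figure for the barrier and a length for each of the two bonds.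

Now the height of the climb. The level is ωB97M-V/def2-TZVP//B3LYP-D3(BJ)/def2-SVP in the gas phase and the energies are given in free energy (low modes after Grimme, 1 atm), unless something else is named; a barrier is counted from the reactant at its lowest located minimum. On the geometries optimised at B3LYP-D3(BJ)/def2-SVP, the saddle point's and those of the minima on both sides, the barrier in free energy (low modes after Grimme, 1 atm) above the reactant at its lowest located minimum in the gas phase comes to 16.8 kcal/mol at B3LYP-D3(BJ)/def2-SVP, 16.1 kcal/mol at B3LYP/6-31G(d), 18.9 kcal/mol at PBE0-D3(BJ)/def2-SVP, 23.1 kcal/mol at ωB97X-D/6-311+G(d,p) and 21.4 kcal/mol at ωB97M-V/def2-TZVP. The blind forecast of 17.0 kcal/mol for the barrier in free energy (low modes after Grimme, 1 atm) above the reactant at its lowest located minimum at ωB97M-V/def2-TZVP//B3LYP-D3(BJ)/def2-SVP in the gas phase came out 4.4 kcal/mol too low.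

Next, the bond that has to let go. The optimised structures have a C8-O5 distance of 1.44 Å at the reactant end of the path and a C8-O5 distance of 1.95 Å at the transition state. The forecast of 1.95 Å for C8-O5 came out exactly right, which counts as a hit.

Then the bond being made. The path gives a C7-S2 distance of 1.85 Å at the product end of the path and a C7-S2 distance of 2.56 Å at the transition state. The forecast of 2.45 Å for C7-S2 came out 0.11 Å too short, which counts as a hit.

On to the bonding at the saddle point. The bond orders are of Wiberg's kind, in the IAO basis and the charges are IAO charges, at B3LYP-D3(BJ)/def2-SVP. The calculation has a C8-O5 bond order of 0.43 at the transition state and a C7-S2 bond order of 0.25. The three remaining bonds of the ring stand at a C6-C8 bond order of 1.31, an O5-S2 bond order of 1.13 and a C7-C6 bond order of 2.52. The sulfur end shows a charge of 0.33 e on S2 at the reactant end of the path beside a charge of 0.61 e on S2 at the transition state. The oxygen shows a charge of -0.50 e on O5 at the reactant end of the path beside a charge of -0.65 e on O5 at the transition state. The path runs in one stage. C8-O5 has covered 54% of the way to its product bond order at the transition state, and C7-S2 has covered 31% of the way to its product bond order. At the transition state, C8-O5 is further along than C7-S2. The two forming and breaking bonds have made 43% of their change in bond order on average at the transition state. The blind forecast that the transition state would be early does not hold: the saddle point is central.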